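Question: for the ring closure `C[C:3](O[C:9](N)=[O:4])=[C:8](C)C>>C[C@@:3]12O[C@:9]1(N)[O:4][C:8]2(C)C`, what would one forecast from the structures alone for the barrier and for the transition state, and what does the calculation give?

The forecaster thought at once of an intramolecular closure in which the alkene of `C[C:8](C)=[C:3](C)O[C:9](N)=[O:4]` adds across the carbonyl group of its own carbamate. The drawn structures show what has to happen. C9-C3 forms and C8-O4 forms. C3 already carries the oxygen atom that is also bound to C9, so the new bond between these two carbon atoms closes a ring of three atoms, and the other new bond closes a ring of four atoms fused to it. The reacting atoms C3, C8, O4 and C9 make up a ring of four atoms at the transition state. The product is the bicycle `CC1(C)O[C@@]2(N)O[C@@]12C`.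

The forecaster reasoned that a product with two small fused rings and without either double bond should lie high above the open reactant. From that it inferred that the transition state should be late, and that both new bonds should already be rather short there. On polarity, the forecaster argued that the enol oxygen should make C8 the electron-rich end of the alkene, and that the carbonyl group should make C9 electrophilic and O4 nucleophilic. The forecaster judged that the bonds to be made pair the mismatched ends, so that no help from charge transfer should be had. The forecaster thought that the amino group on C9 would dull the carbonyl carbon further. It reasoned that the methyl groups on C8 and C3 would add to the cost. A closure of two double bonds onto each other was expected to be unfavourable in its orbitals as well. The forecaster concluded that the barrier should stand above the usual values of pericyclic steps.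

Now the calculation, geometry to begin with. The saddle point has a single imaginary frequency of 827i cm-1 and shows lengths of 1.62 Å for C9-C3 and 2.11 Å for C8-O4 at the transition state. For reference, the product has a C9-C3 distance of 1.46 Å at the product end of the path and a C8-O4 distance of 1.48 Å. On definitions, the bond orders are of Wiberg's kind, in the IAO basis and the charges are IAO charges, at B3LYP-D3(BJ)/def2-SVP. The calculation gives C9-C3 with a bond order of 0.58 at the transition state and C8-O4 with a bond order of 0.31. As for progress, the two forming bonds have made 49% of their change in bond order on average. On the course of the path, along the path the bonds change in one stage.

For the energies, barriers are counted from the minimum at the reactant end of the path; unless something else is named they are given in electronic energy, in the gas phase, at ωB97M-V/def2-TZVP//B3LYP-D3(BJ)/def2-SVP. The calculation gives a barrier of 77.6 kcal/mol in electronic energy above the minimum at the reactant end of the path at ωB97M-V/def2-TZVP//B3LYP-D3(BJ)/def2-SVP in the gas phase. The step as a whole has a reaction energy of 43.6 kcal/mol in electronic energy between the minima at the two ends of the path at ωB97M-V/def2-TZVP//B3LYP-D3(BJ)/def2-SVP in the gas phase.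

The verdicts come item by item. On the position of the transition state: the blind forecast that the transition state would be late does not hold: this is a central transition state. On the carbon-carbon distance: the blind forecast of 2.10 Å for C9-C3 at the transition state came out 0.48 Å too long. On the carbon-oxygen distance: the forecast of 2.00 Å for C8-O4 came out 0.11 Å too short, which counts as a hit. On the barrier: the blind forecast of 56.0 kcal/mol for the barrier in electronic energy above the minimum at the reactant end of the path at ωB97M-V/def2-TZVP//B3LYP-D3(BJ)/def2-SVP in the gas phase came out 21.6 kcal/mol too low.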